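Start with the groups on and next to the reacting atoms, as drawn in `CC(N[CH2:5]O)[CH:3]=[O:2]>>CC1N[CH:5](O)[CH:3]1[OH:2]`: C3 is the carbon of an aldehyde group, double-bonded to O2 and carrying its own hydrogen, and its neighbour on the chain is a carbon bearing a methyl group and the amine nitrogen; C5 sits on the other side of that nitrogen and carries a hydroxyl group, H5 and one further hydrogen. A carbon-carbon bond forms, a hydrogen-oxygen bond forms, a carbon-hydrogen bond breaks and a carbon-oxygen double bond becomes a single bond: this step and the other members of its class, steps that start from one molecule, taken from two public data sets and computed anew, share this pattern of bonds. Of a structure only the changing bonds, and which of them have an atom in common, decide on membership; 10 non-hydrogen atoms is the largest member's size. The reactant `CC([CH:3]=[O:2])N[CH2:5]O` is one open-chain molecule, a secondary amine: its nitrogen bears one hydrogen and stands between the aldehyde arm and the hydroxymethyl arm. Four atoms carry the changes: C3, O2, C5 and H5. C5-H5 breaks, and O2-H5 forms on the aldehyde oxygen. C3-O2 drops to a single bond. C5-C3 forms and joins the two carbons that carry oxygen. At the saddle point the reacting atoms make up a ring of four atoms. The product `CC1N[CH:5](O)[CH:3]1[OH:2]` has a new ring of four atoms, made of C3, C5, the nitrogen and the methyl-bearing carbon, and C3 and C5 each now bear one hydroxyl group and one hydrogen. One level throughout, B3LYP-D3(BJ)/def2-SVP, geometries and harmonic frequencies included; 298.15 K, an ideal gas at 1 atm; in this class one molecule passes through the saddle point; each barrier is taken from the minimum at the reactant end of the path. The Gibbs free energy of activation is the electronic barrier plus the changes in zero-point energy and thermal enthalpy, plus the entropy term, which is minus the temperature times the change in entropy. In free energy the barrier of this step reads 83.6 kcal/mol, in electronic energy 85.9 kcal/mol: they differ by the correction, -2.3 kcal/mol. 96 of this class's steps give a median correction of -2.3 kcal/mol; their middle four fifths span -3.3 kcal/mol to -1.1 kcal/mol; the step told here lies inside that range. With 2.3 kcal/mol taken off, the electronic barrier met the barrier in free energy within 1.2 kcal/mol in at least four of five counted steps; the same serves for a further step of the class. 85.9 kcal/mol less 2.3 kcal/mol leaves 83.6 kcal/mol; computed: 83.6 kcal/mol; the gap, 0.0 kcal/mol, lies inside the margin.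

How often such an estimate holds was counted on some computed cases of the class; for further cases it may hold less often.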